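`C[Si](C)(C)O[C:6](=[CH2:7])/[CH:1]=[CH:3]\[CH:2]=[CH:10]/[CH3:11]`

C6 bears the trimethylsilyloxy group and is double-bonded to a methylene end, C7. Its other neighbour is C1, which starts the conjugated chain running through C3 and C2 to C10. At the other end of that chain, C10 carries the methyl carbon C11, and H11 is one of the hydrogens on that methyl group.

The step as drawn: `C[Si](C)(C)O[C:6](=[CH2:7])/[CH:1]=[CH:3]\[CH:2]=[CH:10]/[CH3:11]>>C[Si](C)(C)O/[C:6]([CH3:7])=[CH:1]/[CH:3]=[CH:2]\[CH:10]=[CH2:11]`

As drawn, from left to right, this step is a [1,7]-sigmatropic hydrogen shift.

So H11-C11 breaks and H11-C7 forms. Along the chain, C6-C7 drops to a single bond and C1-C6 rises to a double bond. C3-C1 drops to a single bond and C2-C3 rises to a double bond. C10-C2 drops to a single bond and C11-C10 rises to a double bond.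

The forecaster reasoned that the silyloxy group would be a strong donor into the chain and that C7 would be electron rich. It reasoned that this would help C7 accept the migrating hydrogen. It concluded that the barrier would lie below that of a bare hydrocarbon triene. The forecaster judged that the changes in alkene substitution between the two sides would nearly cancel. It reasoned that the more substituted silyl enol ether bond and relief around the cis methyl group would tip the step slightly toward the product.

First the convention for everything below: barriers are counted from the reactant at its lowest located minimum; unless something else is named they are given in electronic energy, in the gas phase, at ωB97M-V/def2-TZVP//B3LYP-D3(BJ)/def2-SVP. On that footing the step has a barrier in electronic energy above the reactant at its lowest located minimum at ωB97M-V/def2-TZVP//B3LYP-D3(BJ)/def2-SVP in the gas phase that comes to 27.6 kcal/mol. The blind forecast of 24.0 kcal/mol for the barrier in electronic energy above the reactant at its lowest located minimum at ωB97M-V/def2-TZVP//B3LYP-D3(BJ)/def2-SVP in the gas phase came out 3.6 kcal/mol too low.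

Now the kinds of energy. Zero-point energy is the vibrational energy a molecule keeps even at the bottom of its potential well. Counting that term, the step has a barrier in electronic energy with zero-point energy above the reactant at its lowest located minimum at ωB97M-V/def2-TZVP//B3LYP-D3(BJ)/def2-SVP in the gas phase that comes to 25.0 kcal/mol. Enthalpy comes next, with a barrier in enthalpy above the reactant at its lowest located minimum at ωB97M-V/def2-TZVP//B3LYP-D3(BJ)/def2-SVP in the gas phase that comes to 24.1 kcal/mol. Free energy appears as a barrier in free energy (harmonic, 1 M) above the reactant at its lowest located minimum at ωB97M-V/def2-TZVP//B3LYP-D3(BJ)/def2-SVP in the gas phase that comes to 26.5 kcal/mol. Treating the low modes separately brings a barrier in free energy (low modes after Grimme, 1 M) above the reactant at its lowest located minimum at ωB97M-V/def2-TZVP//B3LYP-D3(BJ)/def2-SVP in the gas phase that comes to 26.1 kcal/mol.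

On to the methods. Keeping the structures of the saddle point and of the minima on both sides as B3LYP-D3(BJ)/def2-SVP gave them, the barrier in electronic energy above the reactant at its lowest located minimum in the gas phase is 21.7 kcal/mol at B3LYP-D3(BJ)/def2-SVP, 22.8 kcal/mol at B3LYP-D3(BJ)/6-31G(d), 25.6 kcal/mol at M06-2X/6-31G(d), 25.4 kcal/mol at ωB97X-D/def2-TZVP and 27.6 kcal/mol at ωB97M-V/def2-TZVP. Taking one shift on its own, set against B3LYP-D3(BJ)/def2-SVP, M06-2X/6-31G(d)//B3LYP-D3(BJ)/def2-SVP raises the barrier, counted from the reactant at its lowest located minimum, by 4.0 kcal/mol, both in electronic energy in the gas phase.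

Continuum solvent comes last. Going from the gas phase to the SMD (solvation model based on density) continuum model of acetonitrile at B3LYP-D3(BJ)/def2-SVP, in electronic energy, moves the barrier, counted from the reactant at its lowest located minimum, by 0.0 kcal/mol, which counts as about the same.

Where does the step lead? The path ends with a reaction energy of -1.6 kcal/mol in electronic energy between the minima at the two ends of the path at ωB97M-V/def2-TZVP//B3LYP-D3(BJ)/def2-SVP in the gas phase. The relaxed molecules give a reaction energy of -1.8 kcal/mol in electronic energy between the separate, relaxed molecules of the two sides at ωB97M-V/def2-TZVP//B3LYP-D3(BJ)/def2-SVP in the gas phase. The blind forecast of -2.0 kcal/mol for the reaction energy in electronic energy between the separate, relaxed molecules of the two sides at ωB97M-V/def2-TZVP//B3LYP-D3(BJ)/def2-SVP in the gas phase came out 0.2 kcal/mol too low, which counts as a hit.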